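On seeing the six-membered ring `[H]/N=[C:4]1\[O:7][CH:2]=CC[N:1]1C` and its two fragments, the forecaster pictured a fragmentation in which all the changing bonds would move at once. The drawn structures give the bookkeeping. N1 carries a methyl group and is bonded to C4, the carbon that bears the exocyclic imino group. C4 is bonded to O7, and O7 to the vinylic carbon C2. In the products, `C[N:1]1[CH:2]=CC1` and `N=[C:4]=[O:7]`, the N1-C2 bond forms, the C2-O7 bond breaks and the N1-C4 bond breaks. The whole change reads `[H]/N=[C:4]1\[O:7][CH:2]=CC[N:1]1C>>C[N:1]1CC=[CH:2]1.N=[C:4]=[O:7]`.

The forecaster reasoned that N1 would have to bridge C2 and C4 at the saddle point. It argued that the lone pair on N1 should attack C2, and that O7 could take on carbonyl-like character as the cumulene fragment develops. Against this help, the forecaster thought that bending the nitrogen toward a carbon across the ring should be costly. It reasoned further that giving up two sigma bonds for one new sigma bond and some cumulene pi bonding should be expensive, so a large barrier was expected. The forecaster judged that such heavy reorganisation on the way to less stable products should place the transition state late. From that position it inferred that the forming N1-C2 contact should already be fairly short, and that N1-C4 should be stretched well past its starting length without being gone.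

The geometry comes before any energy. In the optimised saddle point the reacting atoms N1, C2, O7 and C4 form a ring of four atoms, and the structure has a single imaginary frequency of 646i cm-1. For the new bond the calculation finds an N1-C2 distance of 1.89 Å at the transition state, on the way to an N1-C2 distance of 1.42 Å at the product end of the path. On this contact, the blind forecast of 2.05 Å for N1-C2 at the transition state is 0.16 Å longer than the calculated value. The carbon-oxygen bond that is given up starts from a C2-O7 distance of 1.36 Å at the reactant end of the path and shows a C2-O7 distance of 1.82 Å at the transition state. The second breaking bond is a different matter: it begins with an N1-C4 distance of 1.38 Å at the reactant end of the path, and the saddle point has an N1-C4 distance of 1.46 Å at the transition state. The forecast of 1.95 Å for N1-C4 is 0.49 Å longer than the calculated value.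

The motion along the reaction coordinate can be divided among the three bonds. N1-C2 makes up 58% of the stretching of the three forming and breaking bonds in the imaginary mode, and C2-O7 makes up 38% of the stretching of the three forming and breaking bonds in the imaginary mode. For the remaining bond, N1-C4 makes up 4% of the stretching of the three forming and breaking bonds in the imaginary mode.

How far each bond has come is a question of bond orders; by bond order is meant the Wiberg bond order in the IAO basis, by charge the IAO charge, at B3LYP-D3(BJ)/def2-SVP. N1-C2 has covered 48% of the way to its product bond order at the transition state, and C2-O7 has covered 53% of the way to its product bond order. By the same count, N1-C4 has covered 21% of the way to its product bond order. The comparison of the two breaking bonds is direct: the bond order of C2-O7 at the transition state, 0.49, is smaller than that of N1-C4, 0.90. The bond that stays within the departing fragment has a C4-O7 bond order of 1.23 at the transition state. As for the sequence, along the path N1-C4 lags behind N1-C2, and along the path N1-C4 lags behind C2-O7, while the path has a single stage. The charges move along with this on the oxygen: the computed values are -0.32 e on O7 at the reactant end of the path and -0.47 e on O7 at the transition state. Over the whole set, on average the three forming and breaking bonds stand at 41% of their change in bond order, with a synchronicity of 0.76 at the transition state. Concerning where the saddle point lies on the path, the blind forecast that the transition state would be late does not hold: the saddle point is central.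

The energies remain. Their convention is stated once: the level is ωB97M-V/def2-TZVP//B3LYP-D3(BJ)/def2-SVP in the gas phase and the energies are given in electronic energy, unless something else is named; a barrier is counted from the minimum at the reactant end of the path. Between the ends of the path the computation yields a reaction energy in electronic energy between the minima at the two ends of the path at ωB97M-V/def2-TZVP//B3LYP-D3(BJ)/def2-SVP in the gas phase that comes to 29.0 kcal/mol. The climb to the four-membered saddle point comes out as a 77.9 kcal/mol barrier in electronic energy above the minimum at the reactant end of the path at ωB97M-V/def2-TZVP//B3LYP-D3(BJ)/def2-SVP in the gas phase. Here the blind forecast of 48.0 kcal/mol for the barrier in electronic energy above the minimum at the reactant end of the path at ωB97M-V/def2-TZVP//B3LYP-D3(BJ)/def2-SVP in the gas phase lies 29.9 kcal/mol under the calculated value.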